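Which bonds have to be made and broken in `C/[N:1]=[CH:6]/[CH:8]=[C:9](/C(F)(F)F)[O:7][C:4](C)=O>>C[N:1](/[CH:6]=[CH:8]\[C:9](C(F)(F)F)=[O:7])[C:4](C)=O`? N1-C4 is the new bond, and O7-C4 is lost. C4 is bonded to O7 on the left of the arrow and to N1 on the right.

As drawn, from left to right, this step is a 1,5-shift of an acyl group from oxygen to nitrogen.

What is the molecule on the left? It is an open chain with an imine at one end and an enol acetate at the other. The imine nitrogen, N1, bears a methyl group. The enol carbon, C9, bears the trifluoromethyl group and O7, and C4 is the carbonyl carbon of the acetyl group on O7.

What is the molecule on the right? It is an open chain too, with an amide at one end and a trifluoromethyl ketone at the other, and a carbon-carbon double bond between them. N1 is now the amide nitrogen, bonded to the carbonyl carbon C4. O7 is now the ketone oxygen.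

What becomes of the bonds between N1 and O7? N1-C6 drops to a single bond. C6-C8 rises to a double bond. C8-C9 drops to a single bond. C9-O7 rises to a double bond.

Does either side carry a formal charge? Neither does.

Everything here is at B3LYP-D3(BJ)/def2-SVP in the gas phase, the geometries and harmonic frequencies too; throughout this class one molecule becomes another; the two reaction energies told here are taken between the reactant and the product, each at its lowest located minimum, as the product side's energy less the reactant side's. This step's reaction energy: -11.8 kcal/mol in electronic energy, -10.4 kcal/mol with zero-point energy; the correction is +1.4 kcal/mol. The correction is a change in zero-point energy, the energy that every vibration keeps even at absolute zero: as many molecules leave as entered, and what changes is how stiff the vibrations are.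

Taking every class together, over 14,077 computed steps in which one molecule becomes another, none larger than 26 non-hydrogen atoms, the median correction is 0.0 kcal/mol, four in five from -0.9 kcal/mol to +1.8 kcal/mol; for a step whose class is not counted, that gives: the electronic reaction energy as it stands, margin 1.8 kcal/mol. Counting this class alone, 156 steps give a median correction of +0.8 kcal/mol, four in five between +0.3 kcal/mol and +1.3 kcal/mol; this step's own correction lies over that range. To estimate the reaction energy with zero-point energy of a further step of this class, add 0.8 kcal/mol to its electronic reaction energy and allow 0.5 kcal/mol (how far that range reaches from its median); the margins told here describe the correction's spread, not the reaction energy's accuracy.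

This step by the coarser rule: -11.8 kcal/mol unchanged, against -10.4 kcal/mol from the calculation, a gap of 1.4 kcal/mol, inside that rule's margin of 1.8 kcal/mol. The class's rule on this step: -11.8 kcal/mol plus 0.8 kcal/mol gives -11.0 kcal/mol, 0.6 kcal/mol from the computed -10.4 kcal/mol, outside the class's margin of 0.5 kcal/mol; here the class's rule comes nearer.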